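Methyl, amino and ether groups sit beside the moving parts here, and I start with them. OrbMol v2 (a neural network potential) provided both geometries and energies. First I look at `O([c:5]1[c:8]([cH:6]c(cc1)Cl)-[c:2]1[n:3](nc[n:7]1)[CH3:1])c1ccc(cc1C#N)S(=O)(=O)Nc1nccs1`, molecule A. Its moving part, C2-C8, joins a triazole ring to a benzene ring. That benzene ring carries a chlorine on the carbon bonded to C6. Through the ether oxygen hangs another benzene ring, with a nitrile group and a sulfonamide that ends in a thiazole ring. All of that lies away from the axis, and I set it aside. Of the four atoms beside the axis of molecule A, N7 is bare, N3 bears a methyl group, C6 bears a hydrogen and C5 bears an ether oxygen.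

Then I look at `c1(-c2cccs2)nc(on1)-c1[c:13]([NH2:16])[n:11]([n:10]n1)-[c:14]1[c:9](C)c(C)cc[cH:12]1`, molecule B. Its moving part, N11-C14, joins a ring nitrogen of a triazole to a benzene ring. The triazole carries an oxadiazole ring on the carbon bonded to C13, and that oxadiazole carries a thiophene ring. The benzene ring carries a further methyl group on the carbon bonded to C9. Of the four atoms beside the axis of molecule B, C9 bears a methyl group, C12 bears a hydrogen, C13 bears an amino group and N10 is bare.

Last I look at `[C@@]1(c2[c:19]([n:23](-[c:17]3[c:18](ccc[cH:22]3)C)[c:24](c2C(C)(C1)C)[CH3:21])C)(C)C(N)=O`, molecule C. Its moving part, N23-C17, joins the nitrogen of a pyrrole ring to a benzene ring. The pyrrole is fused to a carbon ring. That ring holds a carbon with a pair of methyl groups and a carbon bearing a methyl group and an amide. The fusion carbons are bonded to C24 and C19. Around N23-C17 of molecule C, C18 bears a methyl group, C22 bears a hydrogen, C24 bears a methyl group and C19 bears a methyl group.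

The axes differ in kind: C2-C8 links carbon to carbon, while N11-C14 and N23-C17 each link nitrogen to carbon. In each the step is a biaryl-type turn through the plane. How do the barriers rank?

I walk each path through the plane before I touch an energy. At the saddle point N3 of molecule A faces C6 and N7 faces C5. The twist of one ring against the other of molecule A goes from about 55° at the start to 3° at the saddle and to about 70° at the end. On the edge where N3 of molecule A faces C6, the closest contact at the saddle point is H1···H6 at 2.09 Å.

I turn to the next path. Going through the plane brings C13 of molecule B past C12 and N10 past C9. At the start the angle between the two ring planes of molecule B is about 70°, at the transition state 5°, at the end about 65°. Where C13 of molecule B passes C12, H16···H12 closes to 1.83 Å at the saddle.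

I move on again. At the saddle point C24 of molecule C faces C22 and C19 faces C18. The angle between the two ring planes of molecule C reads 12° at the saddle point, against about 85° at the start and about 85° at the end. Where C24 of molecule C passes C22, H21···H22 closes to 1.93 Å in the transition structure.

Those are the geometries. The potential was trained to match ωB97M-V/def2-TZVPD. Now I turn to the energies. The measure is gas-phase electronic energy, from the first minimum. The paths give a saddle point 6.2 kcal/mol above the start for molecule A and a climb of 11.5 kcal/mol to the saddle point for molecule B. I also find a 36.2 kcal/mol barrier for molecule C. Each barrier comes from one starting conformer only.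

I compare the end of each path with its start. End minus start of molecule A is 0.4 kcal/mol, too little to call one the lower. End minus start of molecule B is 0.0 kcal/mol, too little to call one the lower. The end minus the start of molecule C comes to 0.0 kcal/mol, and the two count as level. Each molecule has one computed saddle point here, and others may exist.

I now have what I need for the line-up. From the lowest barrier to the highest the order is molecule A, molecule B, molecule C. I add a last note. These are different molecules, so a gap in barrier need not come from the axis alone.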